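How high is the barrier of this step, and how much does that number differ from one level of theory to the next?

Begin with the ring of atoms in which the bonds change, six reacting atoms at the saddle point, and read them off the reaction as drawn: `Br[C:7]([CH:2]=[CH2:5])=[CH2:4].CCC[CH:3]=[O:6]>>CCC[C@@H:3]1[CH2:4][C:7](Br)=[CH:2][CH2:5][O:6]1`. As drawn, from left to right, this step is a hetero-Diels-Alder reaction of a diene with a heterodienophile. Go round that ring and you pass C4, C7, C2, C5, O6 and C3. The diene `[CH2:5]=[CH:2][C:7](=[CH2:4])Br` carries its bromine on C7, and the heterodienophile `CCC[CH:3]=[O:6]` carries a propyl group on C3. Two bonds form, C4-C3 and C5-O6. C3-O6 drops to a single bond, as do C4-C7 and C2-C5, while C7-C2 rises to a double bond. The transition state is exo, with propyl as the reference group.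

The saddle point and the minima on both sides were optimised at B3LYP-D3(BJ)/def2-SVP, and every other level here is a single point on those geometries. How high is the barrier at the geometry's own level? What does each of the other levels give for this saddle point? And what happens to the reaction energy?

Unless something else is named, barriers are counted from the separated molecules and given in electronic energy, in the gas phase, at B3LYP-D3(BJ)/def2-SVP. At the geometry's own level, the calculation finds a barrier that comes to 21.9 kcal/mol above the separated molecules, in electronic energy at B3LYP-D3(BJ)/def2-SVP in the gas phase. With the dispersion term left off, the same geometries give a barrier that comes to 28.6 kcal/mol above the separated molecules, in electronic energy at B3LYP/def2-SVP//B3LYP-D3(BJ)/def2-SVP in the gas phase. Keeping the dispersion term and changing the basis set brings a barrier that comes to 24.6 kcal/mol above the separated molecules, in electronic energy at B3LYP-D3(BJ)/def2-TZVP//B3LYP-D3(BJ)/def2-SVP in the gas phase. Back on the first basis set, another functional yields a barrier that comes to 20.2 kcal/mol above the separated molecules, in electronic energy at PBE0-D3(BJ)/def2-SVP//B3LYP-D3(BJ)/def2-SVP in the gas phase. The last level changes both functional and basis set, and it arrives at a barrier that comes to 27.6 kcal/mol above the separated molecules, in electronic energy at ωB97X-D/def2-TZVP//B3LYP-D3(BJ)/def2-SVP in the gas phase.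

Now the reaction energies, in the same order. The geometry's own level has a reaction energy of -27.9 kcal/mol between the separate, relaxed molecules of the two sides, in electronic energy at B3LYP-D3(BJ)/def2-SVP in the gas phase. With the dispersion term left off, the same geometries give a reaction energy of -22.4 kcal/mol between the separate, relaxed molecules of the two sides, in electronic energy at B3LYP/def2-SVP//B3LYP-D3(BJ)/def2-SVP in the gas phase. Changing the basis set brings a reaction energy of -21.5 kcal/mol between the separate, relaxed molecules of the two sides, in electronic energy at B3LYP-D3(BJ)/def2-TZVP//B3LYP-D3(BJ)/def2-SVP in the gas phase. Another functional on the first basis set yields a reaction energy of -36.5 kcal/mol between the separate, relaxed molecules of the two sides, in electronic energy at PBE0-D3(BJ)/def2-SVP//B3LYP-D3(BJ)/def2-SVP in the gas phase. The last level arrives at a reaction energy of -27.8 kcal/mol between the separate, relaxed molecules of the two sides, in electronic energy at ωB97X-D/def2-TZVP//B3LYP-D3(BJ)/def2-SVP in the gas phase.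

Now place each barrier beside the one at the geometry's own level, beginning with the dispersion term. At B3LYP-D3(BJ)/def2-SVP, in electronic energy, the D3(BJ) dispersion term lowers the barrier, counted from the separated molecules, by 6.7 kcal/mol. Turning to the level with the other basis set, with B3LYP-D3(BJ)/def2-SVP as the reference, B3LYP-D3(BJ)/def2-TZVP//B3LYP-D3(BJ)/def2-SVP gives a barrier, counted from the separated molecules, that is 2.7 kcal/mol higher, in electronic energy in the gas phase. For the other functional on the first basis set, with B3LYP-D3(BJ)/def2-SVP as the reference, PBE0-D3(BJ)/def2-SVP//B3LYP-D3(BJ)/def2-SVP gives a barrier, counted from the separated molecules, that is 1.7 kcal/mol lower, in electronic energy in the gas phase. And for the last level, with B3LYP-D3(BJ)/def2-SVP as the reference, ωB97X-D/def2-TZVP//B3LYP-D3(BJ)/def2-SVP gives a barrier, counted from the separated molecules, that is 5.7 kcal/mol higher, in electronic energy in the gas phase.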